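`[CH2:7]=[O+:1][O-:6].C1CC1[CH:3]=[CH2:9]>>C1CC1[C@H:3]1[O:6][O:1][CH2:7][CH2:9]1`

`[CH2:7]=[O+:1][O-:6].c1cc([CH:3]=[CH2:9])cs1>>c1cc([C@H:3]2[O:6][O:1][CH2:7][CH2:9]2)cs1`

The pair shown is made of two reactions of a single class: from left to right as drawn, a 1,3-dipolar cycloaddition of a carbonyl oxide to an alkene each time.

A single group separates the two reactions: the cyclopropyl member bears a cyclopropyl group on C3, and the 3-thienyl member bears a 3-thienyl group on that atom. On the left-hand side of each reaction stand two molecules, a carbonyl oxide and an alkene. The carbonyl oxide is a chain of the methylene carbon C7, the middle oxygen O1 with a formal positive charge, and the terminal oxygen O6 with a formal negative charge. The alkene has its double bond between C3 and the terminal carbon C9. On the right-hand side stands one molecule, with no formal charges. Its five-membered ring holds three carbon atoms and two adjacent oxygen atoms. In both members, two bonds form, C7-C9 and O6-C3. C7-O1 drops to a single bond, and C9-C3 drops to a single bond. The changed group sits directly on an atom whose bonds change. On the left-hand side, C3 is the alkene carbon that carries it; on the right-hand side, C3 is the ring carbon that carries it, bonded to O6 and C9.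

Reaction energies are ranked with their signs, the more negative being the lower, and not ranked at 1.0 kcal/mol or less apart; a reaction energy is, for both members, the difference between the separate, relaxed molecules of the two sides, left-hand side subtracted from right-hand side; the level B3LYP-D3(BJ)/def2-SVP and the gas phase are common to the four reaction energies; neither kind of energy has structures of its own: structures and harmonic frequencies are those of B3LYP-D3(BJ)/def2-SVP; free energy is meant at 298.15 K, with each molecule as an ideal gas at 1 atm; two molecules end as one in both reactions: translation and rotation are given up for vibration, a loss of entropy that the free energy counts and the electronic energy does not.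

The cyclopropyl member's reaction energy in electronic energy amounts to -69.2 kcal/mol, the 3-thienyl member's to -65.2 kcal/mol: a difference of 4.0 kcal/mol, and the cyclopropyl member lies lower.

The cyclopropyl member has a reaction energy of -50.9 kcal/mol in free energy, the 3-thienyl member one of -47.6 kcal/mol; the two differ by 3.3 kcal/mol, with the cyclopropyl member the lower.

Run the 3-thienyl member's reaction forwards and the cyclopropyl member's backwards, on paper: the energy of that exchange is the 3-thienyl member's reaction energy less the cyclopropyl member's.

From electronic energy to free energy, +18.3 kcal/mol is the shift of the cyclopropyl member's reaction energy and +17.6 kcal/mol that of the 3-thienyl member's: the difference goes from +4.0 kcal/mol to +3.3 kcal/mol, a change of 0.7 kcal/mol.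

For 196 pairs from 175 reactions of the class, one reaction energy shifts by 17.9 kcal/mol and a pair's difference by 0.4 kcal/mol (median sizes); in eight pairs out of ten the difference changes by 0.8 kcal/mol at most; 136 pairs can be ranked in electronic energy, and in free energy the ranking is unchanged in 121, reversed in none and lost, as too close, in 15; this pair was itself counted.

For one more pair from the class, carry the difference in electronic energy over unchanged; eight times out of ten the difference in free energy lies within 0.8 kcal/mol of that; the lower member stays the lower in 121 of 136 pairs that can be ranked; the 0.4 kcal/mol of a difference compares with 17.9 kcal/mol for a reaction energy on its own: at least double; the counts compare one setting with the other and give no verdict on the harmonic treatment.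

This pair: a change of 0.7 kcal/mol in the difference, within the 0.8 kcal/mol that covers eight pairs in ten; the cyclopropyl member stays the lower member, in electronic energy and in free energy.

How often such an estimate holds was counted on some computed cases of the class; for further cases it may hold less often.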